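Which bonds change in `[CH:1]#[N+:4][CH2-:5].C[C:8]#[C:3]C1OCCO1>>C[C:8]1=[C:3](C2OCCO2)[CH:1]=[N:4][CH2:5]1`, and what does the calculation give for the barrier of this step? The bonds to be made are C1-C3 and C5-C8, and C3-C8, a triple bond in the alkyne, is a double bond in the product. The step drawn here, read from left to right, is a 1,3-dipolar cycloaddition of a nitrile ylide to an alkyne. The ylide is `[CH:1]#[N+:4][CH2-:5]`, a chain of three atoms whose two ends are the reacting carbons: C1 bears one hydrogen and is triply bonded to N4, which carries the formal positive charge, and C5 is a methylene end carrying the formal negative charge. The alkyne is `C[C:8]#[C:3]C1OCCO1`, with a substituent on each reacting carbon: C8 bears a methyl group, and C3 bears a five-membered dioxolane ring, attached through the ring carbon that lies between its two oxygens. New in `C[C:8]1=[C:3](C2OCCO2)[CH:1]=[N:4][CH2:5]1` is a five-membered ring of four carbons and one nitrogen, in which C1 keeps its hydrogen and has a double bond to N4, and C5 is a methylene carbon linking N4 to C8. Gas phase, electronic energies, barriers from the complex of the two partners; the geometries come from B3LYP-D3(BJ)/def2-SVP. From B3LYP/def2-SVP to B3LYP-D3(BJ)/def2-SVP this step's barrier goes from 14.0 kcal/mol to 11.6 kcal/mol: by -2.4 kcal/mol. That move has a median of -1.7 kcal/mol in its class (42 steps computed alike) and runs from -2.8 kcal/mol to -0.5 kcal/mol in eight of ten: this step lies inside that span. With the median of the class added, the barrier at B3LYP/def2-SVP met the one at B3LYP-D3(BJ)/def2-SVP within 1.2 kcal/mol in eight of ten or more of the counted steps; the same sum and allowance serve for a next step computed alike. This step's own two misses: 2.4 kcal/mol with nothing added, 0.7 kcal/mol with the median added (12.3 kcal/mol against 11.6 kcal/mol); the second is within the allowance. This step is itself among the 42 steps counted.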